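Picture the forecaster's first glance at this one line, which is all that you get too: `COC(=O)[N-:6][N+:8](C)=[CH2:3].CC(=O)[C:2](C)=[CH2:5]>>COC(=O)[N:6]1[N:8](C)[CH2:3][CH2:5][C@:2]1(C)C(C)=O`. As drawn, from left to right, this step is a 1,3-dipolar cycloaddition of an azomethine imine to an alkene. Partner A is `[CH2:3]=[N+:8](C)[N-:6]C(=O)OC`, which bears C3, N6 and N8, and partner B is `[CH2:5]=[C:2](C)C(C)=O`, which bears C2 and C5.

Read the drawing with me. N8 carries a methyl group and the methylene end C3, and N6 bears the methoxycarbonyl group. In partner B, C5 is a methylene end, while C2 carries a methyl group and the acetyl group. C3-C5 forms and N6-C2 forms, while C3-N8 drops to a single bond and C5-C2 drops to a single bond. The product holds a five-membered ring.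

What would you make of that, knowing no numbers? The forecaster reasoned right away that the two new bonds should form very unevenly. It mistook C3 for the more nucleophilic end of the dipole toward C5, though in an azomethine imine the nucleophilic end is the terminal nitrogen, here N6. It argued that C3-C5 should also form readily because it joins two unhindered methylene carbons. And N6-C2? The forecaster judged that this bond should lag because C2 is already fully substituted and bears the acetyl group. It reasoned that the ester group on N6 should hold that end back as well. It expected a long separation between N6 and C2 at the saddle point. How high should the climb be? The forecaster expected a barrier that the new quaternary centre at C2 would push up somewhat. And the look of the saddle point? The forecaster concluded that the transition state would be early, since the lagging bond should have progressed so little.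

Now to the calculation, with the geometry first. The optimised saddle point has C3-C5 at 2.18 Å at the transition state. The forecast of 2.20 Å for C3-C5 proved 0.02 Å too long, which counts as a hit. Turn to the other new bond and you find N6-C2 at 2.42 Å. The forecast of 2.50 Å for N6-C2 proved 0.08 Å too long, which counts as a hit. Keep a yardstick in mind: the path finishes with C3-C5 at 1.54 Å at the product end of the path and N6-C2 at 1.48 Å.

How high is the climb to that structure? The setting, unless another is named: electronic energy, ωB97M-V/def2-TZVP//B3LYP-D3(BJ)/def2-SVP, the gas phase, with a barrier measured from the separated molecules. The path computed for this step runs through the exo saddle point. In the calculation the step has a barrier that comes to 4.0 kcal/mol above the separated molecules, in electronic energy at ωB97M-V/def2-TZVP//B3LYP-D3(BJ)/def2-SVP in the gas phase. The blind forecast of 13.0 kcal/mol for the barrier in electronic energy above the separated molecules at ωB97M-V/def2-TZVP//B3LYP-D3(BJ)/def2-SVP in the gas phase proved 9.0 kcal/mol too high. And where does the step end? The computed answer is a reaction energy of -51.6 kcal/mol between the separate, relaxed molecules of the two sides, in electronic energy at ωB97M-V/def2-TZVP//B3LYP-D3(BJ)/def2-SVP in the gas phase.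

What does it cost each partner to reach its shape at the saddle point? The electronic distortion energy of partner A at B3LYP-D3(BJ)/def2-SVP in the gas phase, 13.4 kcal/mol, is larger than that of partner B, 7.7 kcal/mol. Against those costs stands an electronic interaction energy of -24.6 kcal/mol between the two distorted partners at the transition state at B3LYP-D3(BJ)/def2-SVP in the gas phase. Which pair of frontier orbitals lies closer? The gap from the HOMO of partner A to the LUMO of partner B at B3LYP-D3(BJ)/def2-SVP, 4.5 eV, is smaller than the gap from the HOMO of partner B to the LUMO of partner A at B3LYP-D3(BJ)/def2-SVP, 5.1 eV.

How far have the bonds come at the saddle point? By bond order is meant the Wiberg bond order in the IAO basis, by charge the IAO charge, at B3LYP-D3(BJ)/def2-SVP. The two new bonds show a bond order of 0.36 for C3-C5 at the transition state and a bond order of 0.19 for N6-C2. The two drawn double bonds stand at a bond order of 1.40 for C3-N8 and a bond order of 1.54 for C5-C2. C3-C5 stands at 35% of its change in bond order, and N6-C2 stands at 19% of its change in bond order. On average the two forming bonds stand at 27% of their change in bond order. The blind forecast that the transition state would be early holds: the saddle point is early.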